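A: On seeing `C[C:1](=[C:8]=N)[CH2:5][CH:7]=O` beside `[H]/N=[C:8](/[CH:7]=O)[C:1](C)=[CH2:5]`, the forecaster thought of a shift of the formyl carbon from one carbon to another, with a third carbon as the bridge.

B: Let us read the drawings ourselves. In the reactant C7 is bonded to C5, and C5 to C1. In the product C7 is bonded to C8 instead. C8-C7 forms and C7-C5 breaks. C1-C5 rises to a double bond, and C8-C1 drops to a single bond. The four reacting atoms make a ring of four at the saddle point.

A: The forecaster reasoned that such a small ring should be costly, because the migrating carbon would have to hold partial bonds to two atoms at once with poor overlap. It reasoned that a formyl group should migrate with some ease, since its carbonyl group could take up electron density from the bond being broken. The forecaster held that C8 would readily accept a new bond. It concluded that the barrier would be high, but that it would stay below the cost of outright fragmentation.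

B: And the geometry?

A: The forecaster expected two stretched partial bonds of like length, with the breaking one guessed slightly the shorter. It reasoned that the product side would lie below the reactant side and need not be closely approached. Its committed guess was that the transition state would be central.

B: Now the saddle point itself. What are the two distances?

A: The calculation gives lengths of 1.90 Å for C8-C7 and 1.95 Å for C7-C5 at the transition state.

B: Before any bond orders, a word on definitions: the charges are IAO charges and the bond orders are of Wiberg's kind, in the IAO basis, at B3LYP-D3(BJ)/def2-SVP on the data set's geometries.

A: With that, the calculation gives a C8-C7 bond order of 0.45 at the transition state and a C7-C5 bond order of 0.49. On how far each has come: C8-C7 has made 45% of its change in bond order, and C7-C5 has made 51% of its change in bond order. The two bonds inside the carbon frame show a C1-C5 bond order of 1.22 and a C8-C1 bond order of 1.21.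

B: Is the change spread evenly over the four bonds?

A: The calculation gives a synchronicity of 0.94 at the transition state.

B: And the charges on the migrating carbon and the carbon it is bonded to in the reactant?

A: The calculation gives a charge of 0.22 e on C7 at the transition state and a charge of -0.35 e on C5.

B: Then the energies. The convention, please.

A: In what comes next, barriers are counted from the reactant as the data set optimised it on its own; unless something else is named they are given in electronic energy, in the gas phase, at B3LYP-D3/TZVP. The energies are the RGD1 data set's own, at B3LYP-D3/TZVP; the set assigned the saddle point to this reaction with a trained classifier and reports no path followed from it at a DFT level; bond orders and charges are ours, at B3LYP-D3(BJ)/def2-SVP on the data set's geometries.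

B: How high is the climb?

A: The calculation gives a barrier of 59.5 kcal/mol in electronic energy at B3LYP-D3/TZVP in the gas phase (above the reactant as the data set optimised it on its own).

B: And the balance between the two sides?

A: The calculation gives a reaction energy of -6.6 kcal/mol in electronic energy at B3LYP-D3/TZVP in the gas phase (between the molecules of the two sides, each as the data set optimised it on its own). For the way back it gives a reverse barrier of 66.1 kcal/mol in electronic energy at B3LYP-D3/TZVP in the gas phase (above the product as the data set optimised it on its own).

B: Now the verdicts, one at a time. The barrier.

A: On the height: the blind forecast of 37.0 kcal/mol for the barrier in electronic energy at B3LYP-D3/TZVP in the gas phase (above the reactant as the data set optimised it on its own) came out 22.5 kcal/mol too low.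

B: The forming bond.

A: On its length: the blind forecast of 2.15 Å for C8-C7 at the transition state came out 0.25 Å too long.

B: The breaking bond.

A: On its length: the forecast of 2.10 Å for C7-C5 came out 0.15 Å too long, which counts as a hit.

B: And the position of the saddle point?

A: On that: the blind forecast that the transition state would be central holds: this is a central transition state.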